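Fork first: one starting structure, `O=C[C:2]([O:5][CH2:3][CH:9]=[CH2:8])=[CH2:7]`, and two paths out of it, both ending at `O=C[C:2](=[O:5])[CH2:7][CH2:8][CH:9]=[CH2:3]`. Reading the start: C2 carries the aldehyde group, is bonded to O5, and has a double bond to the methylene end C7. O5 links through C3 to C9, and C9 has a double bond to the second methylene end, C8. Reading the product: C2 has a double bond to O5 and a single bond to C7, C7 is joined to C8, C8 is joined to C9, and C9 has a double bond to C3.

As drawn, C7-C8 forms and O5-C3 breaks. C2-O5 rises to a double bond, C3-C9 rises to a double bond, C7-C2 drops to a single bond and C9-C8 drops to a single bond. The reacting atoms C7, C2, O5, C3, C9 and C8 form a ring of six atoms. Both paths make and break these same bonds. What tells them apart is a name, and the name comes from the shape: on the chair path the six atoms of that ring lie at the saddle point roughly as in the chair form of cyclohexane, on the boat path roughly as in its boat form.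

Open questions for later. How long are C7-C8 and O5-C3 at each transition state, and how far has each bond come? Does the reaction energy differ between the paths? How high is each barrier? What goes with the barrier in this pair?

Start with geometry and bonding. For the bookkeeping, the bond orders are of Wiberg's kind, in the IAO basis, at B3LYP-D3(BJ)/def2-SVP. On the chair path the optimised structure has 2.27 Å for C7-C8 and 1.88 Å for O5-C3 at the chair transition state. Turning to bond orders, C7-C8 has covered 34% of the way to its product bond order, and O5-C3 has covered 48% of the way to its product bond order.

The boat path has the same six atoms in its ring and the same two bonds in play. Its geometry comes out with 2.36 Å for C7-C8 and 1.97 Å for O5-C3 at the boat transition state. Turning to bond orders, C7-C8 has covered 31% of the way to its product bond order, and O5-C3 has covered 58% of the way to its product bond order.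

Energies next, with the convention spelled out once: the level is ωB97M-V/def2-TZVP//B3LYP-D3(BJ)/def2-SVP in the gas phase and the energies are given in electronic energy, unless something else is named; a barrier is counted from the reactant at its lowest located minimum. Both paths link one reactant to one product. For the two ends, the reaction energy in electronic energy between the separate, relaxed molecules of the two sides at ωB97M-V/def2-TZVP//B3LYP-D3(BJ)/def2-SVP in the gas phase on the boat path, -16.0 kcal/mol, and that on the chair path, -16.0 kcal/mol, are about the same. Now the height of each barrier from that reactant. From the boat path to the chair path the barrier in electronic energy above the reactant at its lowest located minimum at ωB97M-V/def2-TZVP//B3LYP-D3(BJ)/def2-SVP in the gas phase goes down by 5.3 kcal/mol, from 35.9 kcal/mol to 30.6 kcal/mol. The chair path is favoured over the boat path, of the paths computed. For the second pair of barriers, from the geometry calculation, the barrier in electronic energy above the reactant at its lowest located minimum at B3LYP-D3(BJ)/def2-SVP in the gas phase on the boat path, 30.6 kcal/mol, is higher than that on the chair path, 26.4 kcal/mol.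

Now what sets the two transition states apart, one question at a time. Where do they stand on the path? The transition state is central in both paths. Take the bond that breaks, O5-C3. How do its two lengths compare? O5-C3 at the chair transition state, 1.88 Å, is shorter than that bond at the boat transition state, 1.97 Å. And its share of the change in bond order? The share of its change in bond order that O5-C3 has made at the boat transition state, 58%, is larger than that at the chair transition state, 48%. Within the boat structure, how do the two changing bonds stand to each other? O5-C3 is further along than C7-C8 at the boat transition state. Then the bond that forms, C7-C8. In bond order, the share of its change in bond order that C7-C8 has made at the boat transition state, 31%, and that at the chair transition state, 34%, are about the same. Measured as a distance, C7-C8 at the boat transition state, 2.36 Å, is longer than that bond at the chair transition state, 2.27 Å.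

Does the barrier go along with the C7-C8 distance at the transition state in this pair?

In this pair the lower barrier in electronic energy above the reactant at its lowest located minimum at ωB97M-V/def2-TZVP//B3LYP-D3(BJ)/def2-SVP in the gas phase goes with the shorter C7-C8 distance at the transition state.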